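In the reaction `O=c1o[cH:5][cH:8][cH:9][cH:2]1.C1CC1[CH:3]=[CH2:6]>>O=C1O[C@@H:5]2[CH:8]=[CH:9][C@H:2]1[C@@H:3](C1CC1)[CH2:6]2`, C2 of the ring stands next to the carbonyl carbon and C5 stands next to the ring oxygen. C8 and C9 lie between them. On the other partner, C3 carries the cyclopropyl group and C6 is the bare methylene end.

The step drawn here, read from left to right, is a Diels-Alder reaction of a 2-pyrone with an alkene.

Which bonds change? Two bonds form, C2-C3 and C5-C6. C3-C6, C2-C9 and C5-C8 drop to single bonds, and C9-C8 rises to a double bond.

What should the climb cost? From the structures one would expect the ring to surrender delocalization on the way to the saddle point, and that loss should raise the barrier. The forecaster judged the alkene to be only mildly activated. It reasoned that little charge transfer would speed the step.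

What should the step release? Two sigma bonds replacing two pi bonds would on their own make it strongly downhill. The forecaster argued that the lost delocalization and the new bridged framework would stand against that gain. The net step should be moderately exothermic.

How high is the saddle point? The setting, unless another is named: electronic energy, ωB97M-V/def2-TZVP//B3LYP-D3(BJ)/def2-SVP, the gas phase, with a barrier measured from the separated molecules. The reactants face a 20.4 kcal/mol barrier at ωB97M-V/def2-TZVP//B3LYP-D3(BJ)/def2-SVP in the gas phase, in electronic energy, above the separated molecules. The blind forecast of 27.0 kcal/mol for the barrier in electronic energy above the separated molecules at ωB97M-V/def2-TZVP//B3LYP-D3(BJ)/def2-SVP in the gas phase turned out 6.6 kcal/mol too high.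

Which figure belongs to each kind of energy? Zero-point energy brings a 21.8 kcal/mol barrier at ωB97M-V/def2-TZVP//B3LYP-D3(BJ)/def2-SVP in the gas phase, in electronic energy with zero-point energy, above the separated molecules. Enthalpy brings a 21.1 kcal/mol barrier at ωB97M-V/def2-TZVP//B3LYP-D3(BJ)/def2-SVP in the gas phase, in enthalpy, above the separated molecules. The next kind of energy gives a 35.0 kcal/mol barrier at ωB97M-V/def2-TZVP//B3LYP-D3(BJ)/def2-SVP in the gas phase, in free energy (harmonic, 1 atm), above the separated molecules.

The treatment of low modes after Grimme gives each vibration an entropy between that of a harmonic oscillator and that of a free rotor, closer to the rotor the softer the vibration, while zero-point energy and enthalpy stay harmonic. That treatment gives a 35.4 kcal/mol barrier at ωB97M-V/def2-TZVP//B3LYP-D3(BJ)/def2-SVP in the gas phase, in free energy (low modes after Grimme, 1 atm), above the separated molecules. The other standard state gives a 33.1 kcal/mol barrier at ωB97M-V/def2-TZVP//B3LYP-D3(BJ)/def2-SVP in the gas phase, in free energy (harmonic, 1 M), above the separated molecules for the harmonic case. For the low modes after Grimme, it gives a 33.5 kcal/mol barrier at ωB97M-V/def2-TZVP//B3LYP-D3(BJ)/def2-SVP in the gas phase, in free energy (low modes after Grimme, 1 M), above the separated molecules.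

What do other levels make of the same structures? Keeping the structures of the saddle point and of the minima on both sides as B3LYP-D3(BJ)/def2-SVP gave them, the barrier in electronic energy above the separated molecules in the gas phase is 16.4 kcal/mol at B3LYP-D3(BJ)/def2-SVP, 16.9 kcal/mol at M06-2X/6-31G(d), 20.6 kcal/mol at ωB97X-D/6-311+G(d,p), 22.3 kcal/mol at ωB97X-D/def2-TZVP and 20.4 kcal/mol at ωB97M-V/def2-TZVP. Taking them one at a time, with B3LYP-D3(BJ)/def2-SVP as the reference, M06-2X/6-31G(d)//B3LYP-D3(BJ)/def2-SVP moves the barrier, counted from the separated molecules, by no more than 0.5 kcal/mol, in electronic energy in the gas phase: the two values count as about the same. Next, with B3LYP-D3(BJ)/def2-SVP as the reference, ωB97X-D/6-311+G(d,p)//B3LYP-D3(BJ)/def2-SVP gives a barrier, counted from the separated molecules, that is 4.2 kcal/mol higher, in electronic energy in the gas phase. Then, with B3LYP-D3(BJ)/def2-SVP as the reference, ωB97X-D/def2-TZVP//B3LYP-D3(BJ)/def2-SVP gives a barrier, counted from the separated molecules, that is 5.9 kcal/mol higher, in electronic energy in the gas phase.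

What does a continuum around the molecules do to the barrier? For acetonitrile, at B3LYP-D3(BJ)/def2-SVP, in electronic energy, a conductor-like polarizable continuum model of acetonitrile in place of the gas phase moves the barrier, counted from the separated molecules, by 0.1 kcal/mol: the two values count as about the same, and at B3LYP-D3(BJ)/def2-SVP, in electronic energy, the SMD (solvation model based on density) continuum model of acetonitrile in place of the gas phase moves the barrier, counted from the separated molecules, by 0.1 kcal/mol: the two values count as about the same. For toluene, at B3LYP-D3(BJ)/def2-SVP, in electronic energy, a conductor-like polarizable continuum model of toluene in place of the gas phase moves the barrier, counted from the separated molecules, by 0.1 kcal/mol: the two values count as about the same, and at B3LYP-D3(BJ)/def2-SVP, in electronic energy, the SMD (solvation model based on density) continuum model of toluene in place of the gas phase moves the barrier, counted from the separated molecules, by 0.3 kcal/mol: the two values count as about the same.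

Where does the step lead? The calculation finds a -18.6 kcal/mol reaction energy at B3LYP-D3(BJ)/def2-SVP in the gas phase, in electronic energy, between the minima at the two ends of the path. The path ends on a -25.4 kcal/mol reaction energy at ωB97M-V/def2-TZVP//B3LYP-D3(BJ)/def2-SVP in the gas phase, in electronic energy, between the minima at the two ends of the path. The step also shows a -30.7 kcal/mol reaction energy at ωB97M-V/def2-TZVP//B3LYP-D3(BJ)/def2-SVP in the gas phase, in electronic energy, between the separate, relaxed molecules of the two sides. The blind forecast of -21.0 kcal/mol for the reaction energy in electronic energy between the separate, relaxed molecules of the two sides at ωB97M-V/def2-TZVP//B3LYP-D3(BJ)/def2-SVP in the gas phase turned out 9.7 kcal/mol too high.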